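`CCOC(=O)C(C)(C)[c:9]1[n:4][s:8][c:1](=O)[o:3]1>>CCOC(=O)C(C)(C)[C:9]#[N+:4][S-:8].O=[C:1]=[O:3]`

`CCC(=O)C(C)(C)[c:9]1[n:4][s:8][c:1](=O)[o:3]1>>CCC(=O)C(C)(C)[C:9]#[N+:4][S-:8].O=[C:1]=[O:3]`

The two reactions shown share their class: either one, taken from left to right as drawn, is a loss of carbon dioxide from a 1,3,4-oxathiazol-2-one to a nitrile sulfide.

The single change between the two structures is one oxygen atom: in the ethoxycarbonyl member an ethyl group is bonded through oxygen to the side-chain carbonyl carbon, and in the propanoyl member the ethyl group stands directly on that carbonyl carbon. On the left-hand side of each reaction stands one molecule, with a five-membered ring of C9, N4, S8, C1 and O3 and a carbonyl oxygen on C1. On the right-hand side stand two molecules: the nitrile sulfide, with its chain on C9, and carbon dioxide. Two ring bonds are gone in both reactions: C9-O3 breaks and S8-C1 breaks. C9-N4 is drawn as a triple bond on the right-hand side, with a positive charge on N4 and a negative charge on S8, and C1-O3 rises to a double bond in carbon dioxide. The changed group is on none of the atoms whose bonds change, and next to none of them: a carbon with two methyl groups stands between its carbonyl carbon and C9. That place is the same on both sides of each reaction.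

The level B3LYP-D3(BJ)/def2-SVP and electronic energy are common to the four reaction energies; lower means further towards the negative; at 1.0 kcal/mol or less apart, two reaction energies are too close to call; reactants and products keep their gas-phase structures, and the solvent model is applied to these in a single-point calculation; for both members the reaction energy is taken between the separate, relaxed molecules of the two sides, right-hand side less left-hand side.

In the gas phase, 17.7 kcal/mol is computed as the reaction energy of the ethoxycarbonyl member, 16.4 kcal/mol as that of the propanoyl member, so that the propanoyl member lies 1.3 kcal/mol lower.

For the reaction energy in a conductor-like polarizable continuum model of acetonitrile the calculation returns 15.4 kcal/mol for the ethoxycarbonyl member and 13.5 kcal/mol for the propanoyl member: the propanoyl member is lower in reaction energy by 1.9 kcal/mol.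

The propanoyl member's reaction energy less the ethoxycarbonyl member's equals the energy of an exchange on paper, in which the propanoyl member's reaction runs forwards and the ethoxycarbonyl member's backwards.

As the medium changes, the ethoxycarbonyl member's reaction energy shifts by -2.3 kcal/mol, the propanoyl member's by -2.9 kcal/mol: the difference goes from -1.3 kcal/mol to -1.9 kcal/mol, a change of 0.6 kcal/mol.

For this class the count runs over 189 pairs, which draw on 157 reactions: a pair's difference changes by a median of 0.3 kcal/mol, against 2.4 kcal/mol for a reaction energy alone, both as sizes; in eight pairs out of ten the change is 0.8 kcal/mol or less; of 50 pairs with a lower member in the gas phase, that member is still the lower in the conductor-like model of acetonitrile in 33, the other one in none, and the call is too close in 17; this pair is one of the pairs counted for the class.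

For a pair of the class that was not counted, take the difference in the conductor-like model of acetonitrile to be its value in the gas phase: within 0.8 kcal/mol of that value eight times out of ten; the lower member stays the lower in 33 of 50 pairs that can be ranked; one reaction energy alone shifts by 2.4 kcal/mol in the median, at least double the 0.3 kcal/mol of a difference; whether the continuum model is right in itself, these counts do not say.

This pair: a change of 0.6 kcal/mol in the difference, within the 0.8 kcal/mol that covers eight pairs in ten; in the gas phase as in the conductor-like model of acetonitrile, the lower reaction energy belongs to the propanoyl member.

How often such an estimate holds was counted on some computed cases of the class; for further cases it may hold less often.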